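We begin with what the forecaster could see: the structures, the list of bonds that change, the level, the medium and the question put to it. It could see no energy, no length and no bond order. So let us draw what it had. The step as drawn is `N[C:9](O)=[O:8].C=[N:2][CH:7](C)C>>C=[N:2][C:9](N)(O)[O:8][CH:7](C)C`. Partner A is `N[C:9](=[O:8])O`, which bears O8 and C9, and partner B is `C=[N:2][CH:7](C)C`, which bears N2 and C7.

Read the drawing with us. On the left, N2 carries a double bond to a methylene end and a single bond to C7, and C7 carries two methyl groups. C9 bears an amino group, a hydroxyl group and the doubly bound O8. On the right, N2 is bound to C9 and O8 is bound to C7. So N2-C9 forms, C7-O8 forms and C7-N2 breaks, while C9-O8 drops to a single bond. The reacting atoms N2, C7, O8 and C9 make a ring of four atoms at the transition state.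

From these structures the forecaster reasoned that C7 has to pass from N2 to O8 inside that ring. The forecaster thought that such a carbon could take up no linear displacement geometry. It expected the two bonds at C7 to be long and weak at the saddle point. The forecaster mistakenly argued that the lone pair of N2 is tied up in conjugation with the methylene carbon, when in fact that pair lies in the plane of the imine, orthogonal to the π bond. The forecaster also argued that the amino and hydroxyl groups make C9 reluctant to pyramidalize. It judged that all of this should push the barrier up. The forecaster expected the step to be uphill, since C9 ends as a tetrahedral centre carrying four heteroatoms. It inferred that the transition state should be late. It pictured N2-C9 as already fairly short and C7-O8 as drawing near.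

Now we turn to the calculation. It finds a single imaginary frequency of 421i cm-1, and the path runs in one stage. We need a convention for the board: energies are given in electronic energy at B3LYP-D3(BJ)/def2-SVP in the gas phase, unless something else is named, and a barrier is counted from the complex of the two partners.

The climb comes next, and we write up three values. The first is an 86.7 kcal/mol barrier in electronic energy above the complex of the two partners at M06-2X/def2-TZVP//B3LYP-D3(BJ)/def2-SVP in the gas phase. Beside it we put an 84.2 kcal/mol barrier in electronic energy above the complex of the two partners at ωB97M-V/def2-TZVP//B3LYP-D3(BJ)/def2-SVP in the gas phase. Our reference value is an 82.0 kcal/mol barrier in electronic energy above the complex of the two partners at B3LYP-D3(BJ)/def2-SVP in the gas phase. The blind forecast of 55.0 kcal/mol for the barrier in electronic energy above the complex of the two partners at B3LYP-D3(BJ)/def2-SVP in the gas phase was 27.0 kcal/mol too low.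

Where does that energy go? Look at each partner in turn. The electronic distortion energy of partner A at B3LYP-D3(BJ)/def2-SVP in the gas phase, 54.1 kcal/mol, is smaller than that of partner B, 81.4 kcal/mol. Against that stands an electronic interaction energy of -60.5 kcal/mol between the two distorted partners at the transition state at B3LYP-D3(BJ)/def2-SVP in the gas phase.

Now the ring itself, bond by bond. The optimised structure has N2-C9 at 1.51 Å at the transition state. The forecast of 1.75 Å for N2-C9 was 0.24 Å too long. Across the ring we read C7-O8 at 2.24 Å. The forecast of 2.05 Å for C7-O8 was 0.19 Å too short. Then comes C7-N2 at 2.22 Å, set beside C7-N2 at 1.46 Å at the reactant end of the path.

How far has each bond come? A second convention belongs here: the bond orders are of Wiberg's kind, in the IAO basis and the charges are IAO charges. We write down a bond order of 0.83 for N2-C9 at the transition state, a bond order of 0.28 for C7-O8 and a bond order of 0.34 for C7-N2. The old carbonyl has a bond order of 1.18 for C9-O8. Counted as progress, N2-C9 has made 88% of its change in bond order, and C7-O8 has made 31% of its change in bond order. C7-N2 has made 67% of its change in bond order. On average the three forming and breaking bonds stand at 62% of their change in bond order. The blind forecast that the transition state would be late holds: this is a late transition state.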